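I start at the reactant end of the path, with the drawn structures. Here is the step: `[N-:2]=[N+:8]=[O:1].C/[CH:9]=[CH:7]/C1CCC1>>C[C@@H:9]1[N:2]=[N:8][O:1][C@H:7]1C1CCC1`. I read the left partner. It is a chain of three atoms: O1, N8, N2. N8 is the middle atom. N8 carries the positive formal charge and N2 carries the negative one. O1 is bonded to N8 alone. N2 is bonded to N8 alone.

Now the right partner. C7-C9 is its carbon-carbon double bond. Each of these two carbons carries one hydrogen. C9 also carries a methyl group. C7 also carries a cyclobutyl group, a four-membered ring.

I name the step. The step drawn here, read from left to right, is a 1,3-dipolar cycloaddition of nitrous oxide to an alkene.

Next I compare the two sides, atom by atom. O1 gains C7 as a neighbour, so O1-C7 forms. N2 gains C9 as a neighbour, so N2-C9 forms. That makes two new bonds. C7-C9 drops to a single bond. O1-N8 drops to a single bond. N2-N8 is drawn double on both sides, and I leave it at that. The atoms O1, N8, N2, C9 and C7 now make a five-membered ring. C7 and C9 are stereocentres in the drawn product. The formal charges on N2 and N8 are gone on the right.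

That is all the drawing gives me. From here I need the calculation, and I fix my terms now. The level is B3LYP-D3(BJ)/def2-SVP in the gas phase, the energies are given in electronic energy and a barrier is counted from the complex of the two partners, unless something else is named. Charges are IAO charges and bond orders are Wiberg bond orders in the IAO basis.

Where does the transition state lie? 44% of the stretch of the path in which the bonds change lies before the transition state.

I look at O1-C7 and N2-C9 at that place. 44% of the way along the stretch of the path in which the bonds change, the electronic energy at B3LYP-D3(BJ)/def2-SVP in the gas phase lies 26.6 kcal/mol above the complex of the two partners; O1-C7 measures 2.12 Å (bond order 0.31), N2-C9 measures 2.01 Å (0.43).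

How high is the barrier? The calculation gives a barrier of 26.6 kcal/mol at B3LYP-D3(BJ)/def2-SVP in the gas phase, in electronic energy, above the complex of the two partners. Beside it I set a barrier of 30.7 kcal/mol at ωB97M-V/def2-TZVP//B3LYP-D3(BJ)/def2-SVP in the gas phase, in electronic energy, above the complex of the two partners.

Is this transition state early or late? Early or late is judged here by the bond orders: on average the two forming bonds have come 39% of their way at the transition state (early under 40%, late over 60%), which makes it early; the place on the way, in per cent of the stretch, is a second measure.

I note the shape of the path. Along the path the bonds change in one stage.

I stay with the same two bonds, O1-C7 and N2-C9, and go on down the path. 95% of the way along the stretch of the path in which the bonds change, the electronic energy at B3LYP-D3(BJ)/def2-SVP in the gas phase lies 2.0 kcal/mol above the complex of the two partners; O1-C7 measures 1.61 Å (bond order 0.81), N2-C9 measures 1.54 Å (0.93). At 95% of that stretch the path is not yet at its end: the energy there lies 7.1 kcal/mol above the minimum at the product end of the path. The step carries a -5.1 kcal/mol reaction energy at B3LYP-D3(BJ)/def2-SVP in the gas phase, in electronic energy, between the minima at the two ends of the path.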